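`O=[S@:9](c1ccncc1)[O:6][CH2:1][C:2]#[CH:4]`

Bonds to make and break: C4-S9 and C1-O6, in `O=[S@:9](c1ccncc1)[O:6][CH2:1][C:2]#[CH:4]>>O=[S@@:9](c1ccncc1)([CH:4]=[C:2]=[CH2:1])=[O:6]`. As drawn, from left to right, this step is a [2,3] rearrangement of a propargyl sulfinate to an allenyl sulfone. The reactant is a sulfinate ester. S9 is drawn as a stereocentre and carries a doubly bonded oxygen, a pyridine ring attached through the carbon para to the ring nitrogen, and O6. O6 links S9 to the methylene carbon C1. C1 carries two hydrogens and joins O6 to the alkyne, in which C2 has no hydrogen and the end carbon C4 has one. C4-S9 is the new bond, and C1-O6 breaks. O6-S9 rises to a double bond, which gives S9 two doubly bonded oxygens alongside the pyridine ring and C4. C4-C2, a triple bond in the reactant, is drawn double in the product, and C2-C1 rises to a double bond. The product is an allene with C2 at its centre, a methylene end at C1, and at C4 one hydrogen and the sulfone sulfur. At the saddle point the reacting atoms form a ring of five atoms. Every barrier is taken from the reactant at its lowest located minimum; every barrier here is an electronic energy at B3LYP-D3(BJ)/def2-SVP; a solvent model enters by single points alone, on the geometries optimised in the gas phase. This step's barrier is 32.9 kcal/mol in the gas phase and 32.1 kcal/mol in a conductor-like polarizable continuum model of toluene, and the shift is -0.8 kcal/mol. Across the 79 steps counted in this class, the median shift of the barrier is -1.0 kcal/mol; eight of ten lie between -1.6 kcal/mol and -0.7 kcal/mol; this step belongs to those counted and lies within that span. Where a further step of this class comes in, its barrier in the gas phase less 1.0 kcal/mol stands for the one in the conductor-like model of toluene, plus or minus 0.6 kcal/mol, the span's greatest distance from the median; what the margin covers is the shift's spread among the counted steps, not a model's error; with 0.6 kcal/mol of margin on 1.0 kcal/mol, eight cases of ten share the sign of the shift, while its size runs from -1.6 kcal/mol to -0.7 kcal/mol. Taking this step as the case, 32.9 kcal/mol less 1.0 kcal/mol is 31.9 kcal/mol, while the conductor-like model of toluene gives 32.1 kcal/mol, a distance of 0.2 kcal/mol, inside the margin; with nothing taken off the gap would be 0.8 kcal/mol.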